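I start with the drawing. The step as drawn is `C[N+:7](C)([O-:4])[CH2:9][C:5]#[C:2]C1OCCO1>>C[N:7](C)[O:4][C:2](C1OCCO1)=[C:5]=[CH2:9]`. N7 carries two methyl groups and a formal positive charge. O4 sits on N7 with a formal negative charge. C9 is a methylene carbon between N7 and the alkyne carbon C5. C2 is the other alkyne carbon, and it carries the acetal carbon of a ring. That ring has five atoms, two of them oxygen, and it stays intact on both sides.

Now I compare the two sides. C2-O4 forms. C9-N7 breaks. C5-C9 rises to a double bond. C2-C5 is a triple bond on the left and a double bond on the right. O4 stays bonded to N7. On the right, N7 and O4 carry no formal charge.

As drawn, from left to right, this step is a [2,3] shift of propargylamine N-oxides to O-allenyl hydroxylamines.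

What is open? How high is the saddle point of this step? From which starting point is that height counted? How far does it move with the level of theory? How far with the medium? I take them in that order.

I fix the convention now: unless something else is named, an energy here is an electronic energy at ωB97M-V/def2-TZVP on geometries from B3LYP-D3(BJ)/def2-SVP in the gas phase and a barrier is counted from the reactant at its lowest located minimum. This step has a barrier of 20.7 kcal/mol above the reactant at its lowest located minimum, in electronic energy at ωB97M-V/def2-TZVP//B3LYP-D3(BJ)/def2-SVP in the gas phase.

Next, the starting point. The path itself ends in a minimum on the reactant side. The calculation returns a barrier of 20.7 kcal/mol above the minimum at the reactant end of the path, in electronic energy at ωB97M-V/def2-TZVP//B3LYP-D3(BJ)/def2-SVP in the gas phase.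

Now the level. I keep the geometries and change only the method. With the saddle point and the minima on both sides kept as optimised at B3LYP-D3(BJ)/def2-SVP, the barrier in electronic energy above the reactant at its lowest located minimum in the gas phase comes to 11.4 kcal/mol at B3LYP-D3(BJ)/def2-SVP, 14.0 kcal/mol at B3LYP-D3(BJ)/def2-TZVP, 16.6 kcal/mol at PBE0-D3(BJ)/def2-TZVP and 20.7 kcal/mol at ωB97M-V/def2-TZVP.

I take the shifts one by one. With B3LYP-D3(BJ)/def2-SVP as the reference, B3LYP-D3(BJ)/def2-TZVP//B3LYP-D3(BJ)/def2-SVP gives a barrier, counted from the reactant at its lowest located minimum, that is 2.6 kcal/mol higher, in electronic energy in the gas phase. I move to the next functional. With B3LYP-D3(BJ)/def2-SVP as the reference, PBE0-D3(BJ)/def2-TZVP//B3LYP-D3(BJ)/def2-SVP gives a barrier, counted from the reactant at its lowest located minimum, that is 5.2 kcal/mol higher, in electronic energy in the gas phase.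

Last comes the medium. I have two solvents and two continuum models for each, four shifts in all. Going from the gas phase to a conductor-like polarizable continuum model of acetonitrile at B3LYP-D3(BJ)/def2-SVP, in electronic energy, raises the barrier, counted from the reactant at its lowest located minimum, by 3.8 kcal/mol. Now the other continuum model. Going from the gas phase to the SMD (solvation model based on density) continuum model of acetonitrile at B3LYP-D3(BJ)/def2-SVP, in electronic energy, raises the barrier, counted from the reactant at its lowest located minimum, by 2.4 kcal/mol. Now the other solvent. Going from the gas phase to a conductor-like polarizable continuum model of toluene at B3LYP-D3(BJ)/def2-SVP, in electronic energy, raises the barrier, counted from the reactant at its lowest located minimum, by 2.1 kcal/mol. And its second model. Going from the gas phase to the SMD (solvation model based on density) continuum model of toluene at B3LYP-D3(BJ)/def2-SVP, in electronic energy, moves the barrier, counted from the reactant at its lowest located minimum, by 1.0 kcal/mol: the two values count as about the same.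

Where does the step lead? The step has a -22.1 kcal/mol reaction energy between the minima at the two ends of the path, in electronic energy at B3LYP-D3(BJ)/def2-SVP in the gas phase. It also has a -16.6 kcal/mol reaction energy between the minima at the two ends of the path, in electronic energy at ωB97M-V/def2-TZVP//B3LYP-D3(BJ)/def2-SVP in the gas phase.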